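`CC[N+:8](=[CH2:6])[O-:4].O=C1OC[CH:1]=[CH:7]1`

The drawing places an ethyl group on the nitrogen N8 of one molecule and a carbonyl carbon next to the alkene carbon C7 of the other: `CC[N+:8](=[CH2:6])[O-:4].O=C1OC[CH:1]=[CH:7]1>>CC[N:8]1[CH2:6][C@@H:7]2C(=O)OC[C@@H:1]2[O:4]1`. The step drawn here, read from left to right, is a 1,3-dipolar cycloaddition of a nitrone to an alkene. The left-hand molecule is `[CH2:6]=[N+:8]([O-:4])CC`, in which N8 carries a formal positive charge and a double bond to the methylene end C6, while O4, singly bonded to N8, carries a formal negative charge. Its partner is `O=C1[CH:7]=[CH:1]CO1`, a cyclic ester with five ring atoms, whose alkene carbons C7 and C1 each bear one hydrogen. C1 is bonded to the ring methylene, and that methylene is bonded to the ring oxygen of the ester group. The product is `CC[N:8]1[CH2:6][C@@H:7]2C(=O)OC[C@@H:1]2[O:4]1`, and C6-C7 and O4-C1 are its new bonds. C6-N8 drops to a single bond, and neither N8 nor O4 carries a formal charge on the product side. C7-C1 drops to a single bond and becomes the edge shared by two rings of five atoms: the cyclic ester and a new ring of O4, N8, C6, C7 and C1. In the product, C7 and C1 are stereocentres with a defined configuration as drawn. The energies are electronic, in the gas phase; one set of geometries, optimised at B3LYP-D3(BJ)/def2-SVP, serves both levels; a reaction energy is the difference between the separate, relaxed molecules of the two sides. This step's reaction energy reads -31.4 kcal/mol at B3LYP-D3(BJ)/def2-SVP and -23.9 kcal/mol at B3LYP-D3(BJ)/def2-TZVP: the reaction energy shifts by +7.5 kcal/mol. Among the 482 steps counted for this class, the median shift is +7.3 kcal/mol and eight of ten fall between +6.2 kcal/mol and +8.4 kcal/mol; among those counted, this step lies inside that span. For a further step in this class, the reaction energy at B3LYP-D3(BJ)/def2-TZVP is estimated as the one at B3LYP-D3(BJ)/def2-SVP plus 7.3 kcal/mol, with a margin of 1.1 kcal/mol, as far as that span reaches from the median; the margin is on the shift between the two levels alone, not on how accurate either level is. On this step: -31.4 kcal/mol plus 7.3 kcal/mol gives -24.1 kcal/mol; the value computed at B3LYP-D3(BJ)/def2-TZVP is -23.9 kcal/mol, a gap of 0.2 kcal/mol, inside the margin. With the geometries unchanged, a better level, ωB97M-V/def2-TZVP, gives this step a reaction energy of -34.7 kcal/mol.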